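`Clc1ccccc1-[c:4]1[n:10][n:6][cH:1][n:11][n:8]1.CO[C:7]#[CH:9]`

Which bonds are to be made and which broken at C4, C9, C1 and C7 in `Clc1ccccc1-[c:4]1[n:10][n:6][cH:1][n:11][n:8]1.CO[C:7]#[CH:9]>>CO[C:7]1=[CH:9][C@:4]2(c3ccccc3Cl)[N:10]=[N:6][C@H:1]1[N:11]=[N:8]2`? The step drawn here, read from left to right, is a Diels-Alder reaction of an azine with an alkyne.

Two bonds form: C4-C9 and C1-C7. Each joins a ring carbon of the azine to a carbon of the alkyne. The drawing breaks no bond outright; the remaining changes are changes of bond order.

What are the two molecules on the left? The azine is a six-membered ring of four nitrogen atoms and two carbon atoms, running C4, N10, N6, C1, N11, N8. The alkyne is methoxyacetylene, with C7 and C9 joined by a triple bond.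

What stands at the four reacting atoms? C4 carries an ortho-chlorophenyl group and C1 a hydrogen atom. C7 carries the methoxy group and C9 a hydrogen atom. The new bonds pair the aryl-bearing C4 with the hydrogen-bearing C9, and the hydrogen-bearing C1 with the methoxy-bearing C7.

What is the one molecule on the right? It is a bicycle with C4 and C1 as its bridgeheads, each drawn with a defined configuration. Three two-atom bridges link them: N10 and N6, N8 and N11, C9 and C7.

How do the bonds of the bridges and the old ring read on that side? C4-N8, C4-N10, N6-C1 and N11-C1 drop to single bonds. N8-N11 and N10-N6 rise to double bonds. C9-C7, a triple bond in the alkyne, is a double bond in the product.

The class is one in which two molecules become one; the geometries, the harmonic frequencies and the energies all come from one level, B3LYP-D3(BJ)/def2-SVP in the gas phase; the two reaction energies told here are taken between the separate, relaxed molecules of the two sides, as the product side's energy less the reactant side's. The electronic reaction energy of this step, -48.8 kcal/mol, becomes -45.4 kcal/mol with zero-point energy: the correction amounts to +3.4 kcal/mol. Every vibration keeps some energy even at absolute zero, its zero-point energy, and the correction is the change of that energy; where two molecules join, part of their translation and rotation turns into new vibrations, which add to the product side's zero-point energy. Over all 30,156 computed steps in which two molecules become one, whatever their class, none larger than 28 non-hydrogen atoms, the median of the corrections is +4.5 kcal/mol and four in five fall between +3.4 kcal/mol and +5.6 kcal/mol; so the rule by the count of molecules reads, for a step of no known class: its electronic reaction energy plus 4.5 kcal/mol, with 1.1 kcal/mol as the margin. That count is mostly of cycloadditions, though, and a whole class of any kind can lie outside its margin. Taken by itself, this class has 182 counted steps with a median correction of +3.5 kcal/mol, and +3.0 kcal/mol to +3.9 kcal/mol holds four in five; this step's own correction lies inside that range. To estimate the reaction energy with zero-point energy of a further step of this class, add 3.5 kcal/mol to its electronic reaction energy and allow a margin of 0.5 kcal/mol, and at least four in five of the counted corrections lie that near the median; it is the correction's spread that the margin measures: how accurate the reaction energy is at this level is another matter. On this step the rule by the count of molecules gives -44.3 kcal/mol against -45.4 kcal/mol computed: 1.1 kcal/mol apart, inside the count's margin of 1.1 kcal/mol. With the class's median instead, -48.8 kcal/mol plus 3.5 kcal/mol makes -45.3 kcal/mol, 0.1 kcal/mol away from the computed -45.4 kcal/mol, inside the class's margin of 0.5 kcal/mol; the nearer estimate is the class's.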